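The dimethylcarbamoyl member: `CN(C)C(=O)C[CH2:8][C:4](=O)[N:1]=[N+:6]=[N-:5]>>CN(C)C(=O)C[CH2:8][N:1]=[C:4]=O.[N:6]#[N:5]`. The phenoxy member: `O=[C:4]([N:1]=[N+:6]=[N-:5])[CH2:8]COc1ccccc1>>[N:5]#[N:6].O=[C:4]=[N:1][CH2:8]COc1ccccc1`. Read from left to right, both reactions drawn here are of one class: each is a Curtius rearrangement.

A single group distinguishes the two structures: the dimethylcarbamoyl member carries a dimethylcarbamoyl group where the phenoxy member carries a phenoxy group. In each molecule, two methylene carbons link that group to an acyl azide. The carbonyl carbon C4 is bonded to the methylene carbon C8 and to N1, and N1, N6 and N5 form the azide chain. The changed group stands on the unlabelled methylene carbon, which is bonded to C8. It therefore sits one carbon away from the reacting atoms, and neither the group nor the carbon that carries it gains or loses a bond. The dimethylcarbamoyl group is attached through its carbonyl carbon, the phenoxy group through its oxygen, which also bears a benzene ring. In both reactions, C8-C4 breaks, C8-N1 forms and N1-N6 breaks. C4-N1 rises to a double bond, and N6-N5 becomes the triple bond of dinitrogen. The products are dinitrogen, made up of N5 and N6, and an isocyanate in which N1 is bonded to C8 and to C4, and C4 carries the oxygen.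

Each structure is the one optimised in the gas phase, with the solvent model added by a single-point calculation; the barriers are given in electronic energy, all of them at B3LYP-D3(BJ)/def2-SVP; either member's barrier starts from the reactant at its lowest located minimum; gaps of 1.0 kcal/mol or less are left uncalled. In the gas phase, the dimethylcarbamoyl member has a barrier of 38.7 kcal/mol and the phenoxy member one of 35.6 kcal/mol, a gap of 3.1 kcal/mol with the phenoxy member as the lower. In a conductor-like polarizable continuum model of acetonitrile the calculation gives 38.3 kcal/mol for the dimethylcarbamoyl member and 35.9 kcal/mol for the phenoxy member; between the two lies a gap of 2.4 kcal/mol, the phenoxy member being the lower. The dimethylcarbamoyl member's barrier moves by -0.4 kcal/mol from the gas phase to the conductor-like model of acetonitrile, the phenoxy member's by +0.3 kcal/mol; with its sign, as the phenoxy member's barrier less the dimethylcarbamoyl member's, the gap reads -3.1 kcal/mol and then -2.4 kcal/mol: a move of 0.7 kcal/mol. Across 238 counted pairs of 183 reactions in this class, 1.4 kcal/mol is the median size of a barrier's move and 0.3 kcal/mol that of a gap's; eight of ten gaps move by 0.7 kcal/mol or less; of the 100 pairs whose gap is called in the gas phase, the order in the conductor-like model of acetonitrile is the same in 85, the reverse in none and too close to call in 15; this pair is among those counted. Where a further pair of the class comes in, the gap in the conductor-like model of acetonitrile is usually found within 0.7 kcal/mol of the gap in the gas phase; a single barrier is another matter: its median move, 1.4 kcal/mol, is at least twice the gap's, 0.3 kcal/mol; none of these numbers says how accurate the continuum model is. This pair's gap moves by 0.7 kcal/mol, within the allowance of 0.7 kcal/mol; and the order stands: the lower barrier is the phenoxy member's in the gas phase and in the conductor-like model of acetonitrile.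

How often such an estimate holds was counted on some computed cases of the class; for further cases it may hold less often.

The gas-phase barriers are better taken from ωB97M-V/def2-TZVP, which on the same geometries gives 30.2 kcal/mol for the dimethylcarbamoyl member and 27.1 kcal/mol for the phenoxy member.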